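`C[c:2]1nc[cH:8][n:7][n:1]1.c1ccc([C:9]#[CH:4])nc1`

C2-C9 and C8-C4 have to form and C2-N1 and N7-C8 have to break in the reaction drawn as `C[c:2]1nc[cH:8][n:7][n:1]1.c1ccc([C:9]#[CH:4])nc1>>C[c:2]1nc[cH:8][cH:4][c:9]1-c1ccccn1.[N:7]#[N:1]`. The step drawn here, read from left to right, is a Diels-Alder reaction of a triazine or pyridazine with an alkyne in which dinitrogen leaves in the same kinetic step. From the saddle point the path followed at this level leads down to the aromatic ring and dinitrogen and passes the bicyclic adduct's geometry without stopping at a minimum. The triazine `C[c:2]1nc[cH:8][n:7][n:1]1` is a six-membered ring of three nitrogen and three carbon atoms. Its ring runs from C2 through N1, N7 and C8, then through an unlabelled carbon and an unlabelled nitrogen back to C2. C2 carries a methyl group and C8 a hydrogen, and these two carbons stand opposite each other in the ring, with N1 and N7 between them on one side and the two unlabelled atoms on the other. N1 and N7 are bonded to each other and carry no substituent. The alkyne `[CH:4]#[C:9]c1ccccn1` has a terminal carbon, C4, bearing a hydrogen, and an internal carbon, C9, bonded to the ring carbon next to the nitrogen of a pyridine ring. C9-C4 is drawn as a triple bond here. In the product `C[c:2]1nc[cH:8][cH:4][c:9]1-c1ccccn1` a six-membered ring holds C2, C9, C4, C8 and the two unlabelled atoms of the triazine, with one nitrogen among its six atoms. The methyl group on C2 and the pyridine ring on C9 are neighbours in this ring. N1 and N7 leave as `[N:7]#[N:1]`, with N1-N7 drawn as its triple bond. Every barrier here is an electronic energy at B3LYP-D3(BJ)/def2-SVP; the structures are the gas-phase ones throughout, and a solvent model is laid on them in single-point calculations; every barrier is taken from the separated molecules. The barrier of this step is 19.5 kcal/mol in a conductor-like polarizable continuum model of acetonitrile, 20.1 kcal/mol in the SMD (solvation model based on density) continuum model of acetonitrile, a shift of +0.6 kcal/mol with the change of model. In the class as counted, 208 steps, the shifts centre on a median of +0.9 kcal/mol, with eight of ten inside +0.4 kcal/mol to +1.4 kcal/mol; this step belongs to those counted and lies within that span. As for a further step of this class, the estimate of the barrier in the SMD model of acetonitrile is the value in the conductor-like model of acetonitrile plus 0.9 kcal/mol, in most cases within 0.5 kcal/mol, the span's greatest distance from the median; the margin is on the shift alone, not on how true either model is; more than half of the median shift is margin here (0.5 kcal/mol of 0.9 kcal/mol): the direction carries to a further step, the size much less so. Taking this step as the case, 19.5 kcal/mol plus 0.9 kcal/mol is 20.4 kcal/mol; computed in the SMD model of acetonitrile, the barrier is 20.1 kcal/mol; the gap, 0.3 kcal/mol, lies inside the margin; without the 0.9 kcal/mol of the rule the gap is 0.6 kcal/mol.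

How often such an estimate holds was counted on some computed cases of the class; for further cases it may hold less often.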